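`Fc1ccc([C:5]#[N+:1][CH2-:9])cc1.C[C:6]#[C:4]c1ccoc1>>C[C:6]1=[C:4](c2ccoc2)[CH2:9][N:1]=[C:5]1c1ccc(F)cc1`

`[CH:5]#[N+:1][CH2-:9].C[C:6]#[C:4]c1ccoc1>>C[C:6]1=[C:4](c2ccoc2)[CH2:9][N:1]=[CH:5]1`

The two reactions shown share their class: either one, taken from left to right as drawn, is a 1,3-dipolar cycloaddition of a nitrile ylide to an alkyne.

Same in both reactions: the alkyne on the left-hand side, with a methyl group on C6 and a furan ring on C4, and the three-atom chain C5, N1, C9 of the nitrile ylide beside it. In that chain N1 carries a formal positive charge and C9, a methylene end, a formal negative one. The right-hand side of each reaction is one neutral five-membered ring with one nitrogen in it. Going round it: N1, C5, C6, C4, C9, and back to N1.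

Bond changes, told once for the 4-fluorophenyl member and the hydrogen member: two bonds form, C5-C6 and C9-C4. C6-C4 is a triple bond on the left and a double bond on the right. The carbon-nitrogen triple bond of the ylide is a double bond in the ring. No bond is gone outright.

The one group that is changed sits on C5: a 4-fluorophenyl ring in the 4-fluorophenyl member, a hydrogen atom in the hydrogen member. On the left it is on the ylide carbon at the end of the triple bond; on the right, on the ring carbon between N1 and C6. On both sides it stands directly on an atom whose bonds change. The fluorine is on the phenyl carbon opposite the one joined to C5.

Reactants and products keep their gas-phase structures, and the solvent model is applied to these in a single-point calculation; the reaction energies compared are electronic ones, from the single level B3LYP-D3(BJ)/def2-SVP; lower means more negative or less positive, and a lower member is named only where the two differ by more than 1.0 kcal/mol; both reaction energies are defined alike: the difference between the separate, relaxed molecules of the two sides, with the left-hand side subtracted.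

For the reaction energy in the gas phase the calculation returns -89.7 kcal/mol for the 4-fluorophenyl member and -91.0 kcal/mol for the hydrogen member: a difference of 1.3 kcal/mol, and the hydrogen member lies lower.

In a conductor-like polarizable continuum model of toluene the 4-fluorophenyl member shows a reaction energy of -89.5 kcal/mol, the hydrogen member one of -90.7 kcal/mol: the hydrogen member is lower in reaction energy by 1.2 kcal/mol.

Subtracting the 4-fluorophenyl member's reaction energy from the hydrogen member's gives the energy of a formal exchange: the hydrogen member's reaction forwards, the 4-fluorophenyl member's backwards.

Putting the conductor-like model of toluene in place of the gas phase shifts the 4-fluorophenyl member's reaction energy by +0.2 kcal/mol and the hydrogen member's by +0.3 kcal/mol; the difference reads -1.3 kcal/mol in the gas phase and -1.2 kcal/mol in the conductor-like model of toluene and so changes by 0.1 kcal/mol.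

From 187 reactions of this class 175 pairs were formed and counted: a pair's difference changes by a median of 0.2 kcal/mol, against 0.6 kcal/mol for a reaction energy alone, both as sizes; in eight pairs out of ten the change is 0.3 kcal/mol or less; a lower member is named in the gas phase in 99 pairs; in the conductor-like model of toluene that member stays lower in 93, gives way in none, and the call is too close in 6; this pair was itself counted.

Looking ahead to the next pair of this class, take the difference as it stands in the gas phase and use that value in the conductor-like model of toluene: eight pairs out of ten stay within 0.3 kcal/mol; the lower member stays the lower in 93 of 99 pairs that can be ranked; single reaction energies are shifted at least twice as much, 0.6 kcal/mol against 0.2 kcal/mol in the median; what is measured is the change of medium, not the error of the continuum model.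

This pair: a change of 0.1 kcal/mol in the difference, within the 0.3 kcal/mol that covers eight pairs in ten; the hydrogen member stays the lower member, in the gas phase and in the conductor-like model of toluene.

How often such an estimate holds was counted on some computed cases of the class; for further cases it may hold less often.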